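Study notes on one step, for later: `C1CC[S:9]CC1.N#C[CH2:6][Br:4]>>N#C[CH2:6][S+:9]1CCCCC1.[Br-:4]`.

Seeing these structures, the forecaster pictured the sulfur attacking C6 and the bromide leaving it. As drawn, from left to right, this step is a bimolecular alkylation of a sulfide by an alkyl halide to a sulfonium salt. Partner A is `C1CC[S:9]CC1`, which bears S9, and partner B is `N#C[CH2:6][Br:4]`, which bears Br4 and C6. Partner A is a saturated six-membered ring that holds a single sulfur atom. Partner B is a short chain: the cyano group and the bromine both sit on the methylene carbon C6. Two bonds change: S9-C6 forms and C6-Br4 breaks. On the right of the arrow, S9 carries a formal positive charge inside the ring and Br4 stands alone as a bromide anion.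

Now the reasoning from the structures alone. The forecaster reasoned that the cyano group beside C6 would help the step through its empty pi system. The forecaster judged partner B an activated bromide, much more reactive than a plain primary one. Bromide should be a good leaving group. The sulfur of the ring should be a soft and reasonably strong nucleophile toward carbon. The forecaster thought the two methylene arms beside the sulfur would leave the approach to C6 open. Since neutral partners would give charged products, a polar medium should favour the transition state over the neutral complex. The forecaster concluded that each of these points should bring the barrier down. For the geometry, the forecaster expected both changing bonds to be stretched by about the same amount at the transition state. The forecaster reasoned that charge-separated products and a step releasing only moderate energy should give a central transition state. From that picture the forecaster guessed one length for each bond and one number for the barrier.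

Over to the calculation, where energies are given in electronic energy with zero-point energy at ωB97M-V/def2-TZVP//B3LYP-D3(BJ)/ma-def2-SVP (with p functions on hydrogen) in a conductor-like polarizable continuum model of acetonitrile, unless something else is named, and a barrier is counted from the complex of the two partners; the geometries were optimised in that medium too. Also, the bond orders are of Wiberg's kind, in the IAO basis and the charges are IAO charges, at B3LYP-D3(BJ)/ma-def2-SVP (with p functions on hydrogen). On the overall shape, the path has a single stage.

Before the partners meet, it helps to look at each of them alone, at the frontier orbitals. For the ring, the calculation places the HOMO of partner A at -6.1 eV at B3LYP-D3(BJ)/ma-def2-SVP (with p functions on hydrogen) and the LUMO of partner A at 0.3 eV at B3LYP-D3(BJ)/ma-def2-SVP (with p functions on hydrogen). On the bromide side stand the HOMO of partner B at -8.3 eV at B3LYP-D3(BJ)/ma-def2-SVP (with p functions on hydrogen) and the LUMO of partner B at -1.8 eV at B3LYP-D3(BJ)/ma-def2-SVP (with p functions on hydrogen). The gap from the HOMO of partner B to the LUMO of partner A at B3LYP-D3(BJ)/ma-def2-SVP (with p functions on hydrogen), 8.6 eV, is larger than the gap from the HOMO of partner A to the LUMO of partner B at B3LYP-D3(BJ)/ma-def2-SVP (with p functions on hydrogen), 4.3 eV.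

On to the distances, starting at the leaving end. The optimised structures have C6-Br4 at 1.98 Å at the reactant end of the path and C6-Br4 at 2.52 Å at the transition state. The forecast of 2.45 Å for C6-Br4 is 0.07 Å shorter than the calculated value and counts as a hit.

Next the sulfur side, where the new bond is made. The computed saddle structure has S9-C6 at 2.49 Å. The forecast of 2.40 Å for S9-C6 is 0.09 Å shorter than the calculated value and counts as a hit. For the sulfonium cation, the optimised structure has S9-C6 at 1.83 Å at the product end of the path. The three atoms S9, C6 and Br4 span an angle S9-C6-Br4 of 169° at the transition state.

What do the bond orders say about the position of the saddle point? The two bonds carry an S9-C6 bond order of 0.39 at the transition state and a C6-Br4 bond order of 0.43. Put as progress, S9-C6 stands at 40% of its change in bond order, and C6-Br4 stands at 56% of its change in bond order. The two forming and breaking bonds have made 48% of their change in bond order on average. The blind forecast that the transition state would be central holds: this is a central transition state.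

Where does the charge sit at each end of this stretch of the path? The sulfur pair is 0.00 e on S9 at the reactant end of the path and 0.29 e on S9 at the transition state. The carbon pair is -0.30 e on C6 at the reactant end of the path and -0.22 e on C6 at the transition state. The bromine pair is -0.05 e on Br4 at the reactant end of the path and -0.55 e on Br4 at the transition state.

Energetics come last in these notes. The whole step has a reaction energy of -8.0 kcal/mol in electronic energy with zero-point energy between the minima at the two ends of the path at ωB97M-V/def2-TZVP//B3LYP-D3(BJ)/ma-def2-SVP (with p functions on hydrogen) in a conductor-like polarizable continuum model of acetonitrile.

And how high is the climb? On the geometries optimised at B3LYP-D3(BJ)/ma-def2-SVP (with p functions on hydrogen), the saddle point's and those of the minima on both sides, the barrier in electronic energy with zero-point energy above the complex of the two partners in a conductor-like polarizable continuum model of acetonitrile comes to 12.6 kcal/mol at B3LYP-D3(BJ)/ma-def2-SVP (with p functions on hydrogen), 12.2 kcal/mol at B3LYP-D3(BJ)/def2-TZVP, 19.8 kcal/mol at M06-2X/def2-TZVP, 21.0 kcal/mol at ωB97X-D/def2-TZVP and 21.1 kcal/mol at ωB97M-V/def2-TZVP. The blind forecast of 17.0 kcal/mol for the barrier in electronic energy with zero-point energy above the complex of the two partners at ωB97M-V/def2-TZVP//B3LYP-D3(BJ)/ma-def2-SVP (with p functions on hydrogen) in a conductor-like polarizable continuum model of acetonitrile lies 4.1 kcal/mol under the calculated value.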